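On the board we have `Fc1cccc([N:7]=[N+:5]=[N-:6])c1.COC(=O)[CH:9]=[CH2:3]>>COC(=O)[C@H:9]1[N:6]=[N:5][N:7](c2cccc(F)c2)[CH2:3]1`. N7 carries the aryl ring with its meta fluorine, N5 is the central nitrogen of the azide with a formal plus charge, and N6 is the terminal nitrogen with a formal minus charge. On the other partner, C9 carries the ester group and C3 is the bare methylene end of the alkene. Two bonds must form, N7-C3 and N6-C9, and the ring that closes holds five atoms: C9, N6, N5, N7 and C3. C3-C9 drops to a single bond, and N7-N5 drops to a single bond.

As drawn, from left to right, this step is a 1,3-dipolar cycloaddition of an azide to an alkene.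

What can we say from the structures alone? The forecaster reasoned that the ester group would lower the empty orbital of the alkene. It reasoned that this would speed the attack of the azide. The forecaster thought that the aryl group would make the azide a bit less reactive. It judged that the meta fluorine would barely change this. The forecaster reasoned that an azide would add sluggishly to a simple alkene because the orbital interaction would be only moderate. It expected a barrier a touch below that of a plain alkene. As for the product, one would expect two pi bonds to be traded for two new sigma bonds. The forecaster reasoned that the azide would also give up some stabilisation. It expected a clearly exothermic reaction.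

Before any energy goes on the board, the level is ωB97M-V/def2-TZVP//B3LYP-D3(BJ)/def2-SVP in the gas phase, the energies are given in electronic energy and a barrier is counted from the separated molecules, unless something else is named. The calculation finds a barrier of 16.4 kcal/mol at ωB97M-V/def2-TZVP//B3LYP-D3(BJ)/def2-SVP in the gas phase, in electronic energy, above the separated molecules. As to the barrier, the blind forecast of 20.0 kcal/mol for the barrier in electronic energy above the separated molecules at ωB97M-V/def2-TZVP//B3LYP-D3(BJ)/def2-SVP in the gas phase turned out 3.6 kcal/mol too high.

Now we walk through the kinds of energy. With zero-point energy on the board we have a barrier of 17.4 kcal/mol at ωB97M-V/def2-TZVP//B3LYP-D3(BJ)/def2-SVP in the gas phase, in electronic energy with zero-point energy, above the separated molecules. Enthalpy gives a barrier of 17.0 kcal/mol at ωB97M-V/def2-TZVP//B3LYP-D3(BJ)/def2-SVP in the gas phase, in enthalpy, above the separated molecules. The free energy comes in as a barrier of 29.6 kcal/mol at ωB97M-V/def2-TZVP//B3LYP-D3(BJ)/def2-SVP in the gas phase, in free energy (harmonic, 1 atm), above the separated molecules.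

The treatment of low modes after Grimme gives each vibration an entropy between that of a harmonic oscillator and that of a free rotor, the softer the vibration the closer to the rotor, while zero-point energy and enthalpy stay harmonic. Under that treatment we read a barrier of 31.0 kcal/mol at ωB97M-V/def2-TZVP//B3LYP-D3(BJ)/def2-SVP in the gas phase, in free energy (low modes after Grimme, 1 atm), above the separated molecules. The other standard state gives a barrier of 27.7 kcal/mol at ωB97M-V/def2-TZVP//B3LYP-D3(BJ)/def2-SVP in the gas phase, in free energy (harmonic, 1 M), above the separated molecules. Low modes after Grimme at that standard state give a barrier of 29.1 kcal/mol at ωB97M-V/def2-TZVP//B3LYP-D3(BJ)/def2-SVP in the gas phase, in free energy (low modes after Grimme, 1 M), above the separated molecules.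

Now we hold the structures fixed and turn to the level of theory. One set of structures, the saddle point and the minima on both sides as optimised at B3LYP-D3(BJ)/def2-SVP, gives a barrier in electronic energy above the separated molecules in the gas phase of 10.6 kcal/mol at B3LYP-D3(BJ)/def2-SVP, 15.7 kcal/mol at M06-2X/6-311+G(d,p), 14.1 kcal/mol at M06-2X/6-31G(d), 13.1 kcal/mol at PBE0-D3(BJ)/def2-TZVP and 16.4 kcal/mol at ωB97M-V/def2-TZVP. Taken one at a time, in electronic energy in the gas phase, the change from B3LYP-D3(BJ)/def2-SVP to M06-2X/6-311+G(d,p)//B3LYP-D3(BJ)/def2-SVP raises the barrier, counted from the separated molecules, by 5.1 kcal/mol. Next, in electronic energy in the gas phase, the change from B3LYP-D3(BJ)/def2-SVP to M06-2X/6-31G(d)//B3LYP-D3(BJ)/def2-SVP raises the barrier, counted from the separated molecules, by 3.5 kcal/mol. Likewise, in electronic energy in the gas phase, the change from B3LYP-D3(BJ)/def2-SVP to PBE0-D3(BJ)/def2-TZVP//B3LYP-D3(BJ)/def2-SVP raises the barrier, counted from the separated molecules, by 2.5 kcal/mol.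

Now for where the step leads. We write a reaction energy of -23.1 kcal/mol at ωB97M-V/def2-TZVP//B3LYP-D3(BJ)/def2-SVP in the gas phase, in electronic energy, between the minima at the two ends of the path. The calculation also has a reaction energy of -18.5 kcal/mol at B3LYP-D3(BJ)/def2-SVP in the gas phase, in electronic energy, between the minima at the two ends of the path. We add a reaction energy of -28.6 kcal/mol at ωB97M-V/def2-TZVP//B3LYP-D3(BJ)/def2-SVP in the gas phase, in electronic energy, between the separate, relaxed molecules of the two sides. The blind forecast of -33.0 kcal/mol for the reaction energy in electronic energy between the separate, relaxed molecules of the two sides at ωB97M-V/def2-TZVP//B3LYP-D3(BJ)/def2-SVP in the gas phase turned out 4.4 kcal/mol too low.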